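In `COCS(=O)(=O)[N:4]=[S@:2](C)[C:8](C)(C)[CH3:3]>>COCS(=O)(=O)[NH:4][S:2]C.C[C:8](C)=[CH2:3]`, sulfur S2 carries a methyl group, a tert-butyl group bound through C8 and a double bond to N4, while N4 carries a sulfonyl group whose sulfur bears a methoxymethyl group. The step drawn here, read from left to right, is a syn elimination of a sulfilimine over five centres, the nitrogen taking the beta hydrogen, giving an alkene and a sulfenamide. C8 is the quaternary carbon of the tert-butyl group, bonded to S2, to C3 and to two further methyl carbons. C3 is itself a methyl carbon of that group, and H3 is one of its three hydrogens. N4 bears no hydrogen in the reactant; its neighbours are S2 and the sulfonyl sulfur. H3 passes from C3 to N4, so H3-C3 breaks and H3-N4 forms. C8-S2 breaks as well, which parts the four-carbon unit from sulfur. In the alkene, C3-C8 rises to a double bond. In the sulfenamide, N4 now bears the former H3, and the sulfur-nitrogen bond is drawn single, leaving S2 with two neighbours, N4 and its methyl group. Gas phase, electronic energies, barriers from the reactant at its lowest located minimum; the geometries come from B3LYP-D3(BJ)/def2-SVP. From B3LYP/def2-SVP to B3LYP-D3(BJ)/def2-SVP this step's barrier goes from 19.0 kcal/mol to 19.4 kcal/mol: by +0.4 kcal/mol. The 95 steps of its class computed alike show 0.0 kcal/mol in the median for that change, eight of ten between -0.8 kcal/mol and +0.8 kcal/mol: this step lies inside that span. In the median the class hardly moves, by 0.0 kcal/mol: what matters is the allowance; the barrier at B3LYP-D3(BJ)/def2-SVP of a next step computed alike is estimated by its barrier at B3LYP/def2-SVP with the class's median added, give or take 0.8 kcal/mol: in the class itself that held for eight of ten or more of the steps. By themselves this step's two barriers differ by 0.4 kcal/mol; counting the median in, the sum is 19.0 kcal/mol, the distance 0.4 kcal/mol: within the allowance. This step is one of the 95 steps counted. This step's barrier is better taken from ωB97M-V/def2-TZVP, which on the same geometries gives 32.3 kcal/mol.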